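`CO[CH2:4][C@@H:3](C=O)[O:8][C:9](SC)=[S:1]`

We have one bond to make, H4-S1, and two to break, H4-C4 and C3-O8, and we write them up in the labelled step `CO[CH2:4][C@@H:3](C=O)[O:8][C:9](SC)=[S:1]>>CO/[CH:4]=[CH:3]\C=O.CS[C:9](=[O:8])[SH:1]`. As drawn, from left to right, this step is a Chugaev elimination.

Let us walk along the reactant on the left. C3 carries the aldehyde group and O8. C4 is the neighbouring carbon, and it bears the methoxy group and H4. O8 is joined to C9, and C9 carries the methylthio group and, through its double bond, S1. At the saddle point the reacting atoms form a ring of six atoms: S1, C9, O8, C3, C4 and H4.

On the right we have two separate molecules. C4-C3 rises to a double bond, with the methoxy group on C4 and the aldehyde group on C3. O8-C9 rises to a double bond. C9-S1 drops to a single bond, and the former H4 is bonded to S1.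

We take the saddle point and the minima on both sides as optimised at B3LYP-D3(BJ)/def2-SVP in the gas phase. Every other level on our board is a single point on those structures. How high is this saddle point at each level? How far apart do the numbers lie? And what separates the two sides of the step? For the energies, unless something else is named, barriers are counted from the reactant at its lowest located minimum and given in electronic energy, in the gas phase, at B3LYP-D3(BJ)/def2-SVP.

We take the shifts now, one level at a time, and begin with the first alternative on our list. Going from B3LYP-D3(BJ)/def2-SVP to M06-2X/6-31G(d)//B3LYP-D3(BJ)/def2-SVP, in electronic energy in the gas phase, raises the barrier, counted from the reactant at its lowest located minimum, by 10.3 kcal/mol. Now comes a second functional with a second basis set. Going from B3LYP-D3(BJ)/def2-SVP to PBE0-D3(BJ)/def2-TZVP//B3LYP-D3(BJ)/def2-SVP, in electronic energy in the gas phase, raises the barrier, counted from the reactant at its lowest located minimum, by 1.4 kcal/mol. The third functional we try in the basis set of the optimisation. Going from B3LYP-D3(BJ)/def2-SVP to ωB97X-D/def2-SVP//B3LYP-D3(BJ)/def2-SVP, in electronic energy in the gas phase, raises the barrier, counted from the reactant at its lowest located minimum, by 7.3 kcal/mol. Then we keep that functional and change the basis set alone. Going from B3LYP-D3(BJ)/def2-SVP to ωB97X-D/def2-TZVP//B3LYP-D3(BJ)/def2-SVP, in electronic energy in the gas phase, raises the barrier, counted from the reactant at its lowest located minimum, by 5.1 kcal/mol.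

Now we write down the barriers themselves, in the same sequence. Keeping the structures of the saddle point and of the minima on both sides as B3LYP-D3(BJ)/def2-SVP gave them, the barrier in electronic energy above the reactant at its lowest located minimum in the gas phase is 39.4 kcal/mol at B3LYP-D3(BJ)/def2-SVP, 49.7 kcal/mol at M06-2X/6-31G(d), 40.8 kcal/mol at PBE0-D3(BJ)/def2-TZVP, 46.7 kcal/mol at ωB97X-D/def2-SVP and 44.5 kcal/mol at ωB97X-D/def2-TZVP.

What remains is the energy between the two sides, with the reactant on one and the two products on the other. The calculation starts us off with a reaction energy of 3.8 kcal/mol between the separate, relaxed molecules of the two sides, in electronic energy at B3LYP-D3(BJ)/def2-SVP in the gas phase. Beside it we write a reaction energy of 10.9 kcal/mol between the separate, relaxed molecules of the two sides, in electronic energy at M06-2X/6-31G(d)//B3LYP-D3(BJ)/def2-SVP in the gas phase. Next comes a reaction energy of 2.8 kcal/mol between the separate, relaxed molecules of the two sides, in electronic energy at PBE0-D3(BJ)/def2-TZVP//B3LYP-D3(BJ)/def2-SVP in the gas phase. Then we have a reaction energy of 5.6 kcal/mol between the separate, relaxed molecules of the two sides, in electronic energy at ωB97X-D/def2-SVP//B3LYP-D3(BJ)/def2-SVP in the gas phase. Our list closes with a reaction energy of 0.5 kcal/mol between the separate, relaxed molecules of the two sides, in electronic energy at ωB97X-D/def2-TZVP//B3LYP-D3(BJ)/def2-SVP in the gas phase.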